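A blind forecast of this step has the structures to work from: the drawn reactant and product, the bonds that change, the level and the medium, with no number of the calculation in view. The reaction as drawn is `C[B:5](C)[CH2:4][C:1](c1ccc(Br)cc1)=[O:3]>>C[B:5](C)[O:3][C:1](c1ccc(Br)cc1)=[CH2:4]`. As drawn, from left to right, this step is a 1,3-shift of boron from carbon to oxygen in an alpha-boryl ketone. In the reactant, B5 carries two methyl groups and is bonded to C4, a methylene carbon joined to the carbonyl carbon C1. C1 also bears an aryl ring with a bromine in the para position, and it is double-bonded to O3. In the product, B5 is bonded to O3, and C4 is a methylene end double-bonded to C1. Thus B5-O3 forms and B5-C4 breaks, while C1-O3 drops to a single bond and C4-C1 rises to a double bond.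

The forecaster reasoned that a bond from boron to oxygen should be much stronger than one from boron to carbon. It concluded that the step should be strongly favourable. The forecaster judged that the two methyl groups would leave B5 electron poor. It pictured the lone pair on O3 reaching toward the empty p orbital on boron. The forecaster assumed that a weak contact between O3 and B5 would already exist in the reactant, and that this contact should ease the barrier. The forecaster reasoned that so favourable a step should have a transition state resembling the reactant. At that point the oxygen should have begun to coordinate boron, and the carbonyl should keep most of its double-bond character. The forecaster expected B5-C4 to be only partly stretched and B5-O3 to be still long. The transition state would then be early on the path.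

The calculation locates a transition state with a single imaginary frequency of 382i cm-1. Along the path the bonds change in one stage. For the energies, barriers are counted from the minimum at the reactant end of the path; unless something else is named they are given in enthalpy, in the gas phase, at ωB97M-V/def2-TZVP//B3LYP-D3(BJ)/def2-SVP. The overall balance of the step comes to a reaction energy of -16.8 kcal/mol in enthalpy between the minima at the two ends of the path at ωB97M-V/def2-TZVP//B3LYP-D3(BJ)/def2-SVP in the gas phase. For the climb to the saddle point, the computed result is a 6.3 kcal/mol barrier in enthalpy above the minimum at the reactant end of the path at ωB97M-V/def2-TZVP//B3LYP-D3(BJ)/def2-SVP in the gas phase. The blind forecast of 11.0 kcal/mol for the barrier in enthalpy above the minimum at the reactant end of the path at ωB97M-V/def2-TZVP//B3LYP-D3(BJ)/def2-SVP in the gas phase lies 4.7 kcal/mol over the calculated value.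

The geometry comes next, beginning with the bond that breaks, which runs from B5-C4 at 1.60 Å at the reactant end of the path to B5-C4 at 1.90 Å at the transition state. The forecast of 1.80 Å for B5-C4 is 0.10 Å shorter than the calculated value and counts as a hit. The bond that forms stands in the optimised structures as B5-O3 at 1.38 Å at the product end of the path and B5-O3 at 1.56 Å at the transition state. The forecast of 1.78 Å for B5-O3 is 0.22 Å longer than the calculated value. The motion across the saddle point is shared out between these two bonds: B5-C4 makes up 85% of the stretching of the two forming and breaking bonds in the imaginary mode, while B5-O3 makes up 15% of the stretching of the two forming and breaking bonds in the imaginary mode.

How far have the bonds come at the saddle point? Here the bond orders are of Wiberg's kind, in the IAO basis and the charges are IAO charges, at B3LYP-D3(BJ)/def2-SVP. Around boron the structure shows B5-O3 with a bond order of 0.72 at the transition state and B5-C4 with a bond order of 0.54. Around C1 stand C4-C1 with a bond order of 1.31 and C1-O3 with a bond order of 1.30. The carbonyl thus keeps less of its double-bond character than the forecaster expected. The step has a synchronicity of 0.85 at the transition state. Measured against the two ends of the path, B5-O3 has covered 59% of the way to its product bond order at the transition state, and B5-C4 has covered 44% of the way to its product bond order. The two forming and breaking bonds have made 52% of their change in bond order on average. The blind forecast that the transition state would be early does not hold: this is a central transition state.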